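`O=[S@:5]1[O:3][CH2:8][CH:1]=[CH:6][C@@H:7]1c1ccco1`

Take the ring in front of you and walk round it: S5, O3, C8, C1, C6, C7, and back to S5. That makes six atoms, with sulfur and oxygen side by side. S5 carries a second oxygen outside the ring, drawn double, and it is joined to O3 by a single bond. C8 is a methylene group. C1 and C6 are the two carbons of the ring's double bond. C7, next to S5, carries a furan ring, and both S5 and C7 are drawn as stereocentres.

Now the step as drawn: `O=[S@:5]1[O:3][CH2:8][CH:1]=[CH:6][C@@H:7]1c1ccco1>>O=[S:5]=[O:3].c1coc(/[CH:7]=[CH:6]/[CH:1]=[CH2:8])c1`.

As drawn, from left to right, this step is a retro-hetero-Diels-Alder loss of sulfur dioxide from a sultine to a diene.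

Compare the two sides, atom by atom. The left side is one molecule and the right side is two. S5 and O3 end up in sulfur dioxide, `O=[S:5]=[O:3]`, and the four carbons C8, C1, C6 and C7 end up in the diene `[CH2:8]=[CH:1]/[CH:6]=[CH:7]/c1ccco1`, with the furan ring still on C7. For that, two bonds of the ring must break: C7-S5 and C8-O3. Read round the ring again and you can see what the drawing asks of the others. C7-C6 rises to a double bond, C1-C8 rises to a double bond, C6-C1 drops to a single bond, and O3-S5 rises to a double bond.

So much you can read off the drawing. For the path itself you need numbers, and numbers need conventions. What follows is electronic energy at B3LYP-D3(BJ)/def2-SVP in the gas phase wherever nothing else is named, with each barrier counted from the minimum at the reactant end of the path. Bond orders are Wiberg bond orders in the IAO basis. In the calculation, the path runs in one stage.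

How high is the transition state? The climb comes out as a barrier in electronic energy above the minimum at the reactant end of the path at B3LYP-D3(BJ)/def2-SVP in the gas phase that comes to 12.7 kcal/mol. Beside it stands a barrier in electronic energy above the minimum at the reactant end of the path at ωB97M-V/def2-TZVP//B3LYP-D3(BJ)/def2-SVP in the gas phase that comes to 21.5 kcal/mol.

Where does the transition state lie? The transition state lies at 47% of the stretch of the path in which the bonds change.

How far have the two breaking bonds come there? The two breaking bonds have made 54% of their change in bond order at the transition state, on average: by that measure (under 40% early, over 60% late) it is central; where it lies on the way, in per cent of the stretch, is another measure.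

Now put your finger on C7-S5 and C8-O3 at the saddle point: at 47% of the stretch of the path in which the bonds change the electronic energy at B3LYP-D3(BJ)/def2-SVP in the gas phase is 12.7 kcal/mol above the minimum at the reactant end of the path, with C7-S5 at 2.49 Å (bond order 0.30), C8-O3 at 1.85 Å (0.49).

Next, stay with the same pair of bonds, C7-S5 and C8-O3, on the way down the other side: at 75% of that stretch the energy is 5.8 kcal/mol, with C7-S5 at 2.65 Å (bond order 0.13), C8-O3 at 2.33 Å (0.11).

Mind you, the point at 75% of that stretch is not the path's end: its energy stands 5.9 kcal/mol above the minimum at the product end of the path.

For the whole step, the calculation gives a reaction energy in electronic energy between the minima at the two ends of the path at B3LYP-D3(BJ)/def2-SVP in the gas phase that comes to -0.1 kcal/mol.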